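`COC(OC)[C:8](=[CH2:9])[CH2:5][O:1][C:4](OC)=[S:7]>>COC(OC)[C:8]([CH2:9][S:7][C:4](OC)=[O:1])=[CH2:5]`

`CO[C:4]([O:1][CH2:5][C:8](c1ccccc1)=[CH2:9])=[S:7]>>CO[C:4](=[O:1])[S:7][CH2:9][C:8](c1ccccc1)=[CH2:5]`

As drawn, from left to right, either reaction is a [3,3] rearrangement of an O-allylic thiono compound to the S-allylic thiolo compound, drawn as one step.

What stays the same in both reactions is the working part of the molecule. C4 carries a methoxy group, a double bond to the sulfur S7 and a single bond to the oxygen O1. O1 is tied to the methylene carbon C5, C5 is tied to C8, and C8 has a double bond to the terminal methylene carbon C9. In both reactions S7-C9 forms and O1-C5 breaks. In the same step C4-O1 rises to a double bond, S7-C4 drops to a single bond, C8-C9 drops to a single bond and C5-C8 rises to a double bond. The reacting atoms O1, C4, S7, C9, C8 and C5 make a ring of six atoms. The one change is the group on C8. The dimethoxymethyl member has a carbon there bearing two methoxy groups and one hydrogen; the phenyl member has a benzene ring, joined through one of its carbons. C8 is one of the six ring atoms, it takes on no new partner and parts from none, and it stands next to both C5 and C9. Each product has the sulfur S7 on C9 and a carbonyl at C4, which keeps its methoxy group, with C5 now the terminal methylene carbon, double-bonded to C8.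

Which barrier is the lower is said only for gaps over 1.0 kcal/mol; the kind of energy and the level stay the same throughout: electronic energy, at B3LYP-D3(BJ)/def2-SVP; both media use one set of geometries, optimised in the gas phase; either member's barrier starts from the reactant at its lowest located minimum.

The barriers in the gas phase are 24.9 kcal/mol for the dimethoxymethyl member and 23.7 kcal/mol for the phenyl member: the two lie 1.2 kcal/mol apart, and the phenyl member has the lower barrier.

For the dimethoxymethyl member the barrier in a conductor-like polarizable continuum model of acetonitrile is 23.5 kcal/mol, for the phenyl member it is 23.1 kcal/mol: 0.4 kcal/mol apart, and so too close to call.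

The dimethoxymethyl member's barrier moves by -1.4 kcal/mol from the gas phase to the conductor-like model of acetonitrile, the phenyl member's by -0.6 kcal/mol; the gap, the phenyl member's barrier less the dimethoxymethyl member's, goes from -1.2 kcal/mol to -0.4 kcal/mol: a move of 0.8 kcal/mol.

Taking the counted pairs of the class together, 143 pairs of 121 reactions, a barrier's move has a median size of 1.6 kcal/mol, a gap's move one of 0.5 kcal/mol, and eight of ten gaps move by no more than 1.3 kcal/mol; the order that is called in the gas phase, in 79 pairs, stands in the conductor-like model of acetonitrile in 53, is turned round in none and is too close to call in 26; the count takes in this pair too.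

As for a further pair of this class, the gap in the conductor-like model of acetonitrile is usually found within 1.3 kcal/mol of the gap in the gas phase; against a gap's 0.5 kcal/mol, a barrier's own median move is 1.6 kcal/mol: twice as much or more; none of these numbers says how accurate the continuum model is.

For this pair the gap's move is 0.8 kcal/mol: within the 1.3 kcal/mol that covers eight cases of ten; and the order that is called in the gas phase cannot be called in the conductor-like model of acetonitrile.

How often such an estimate holds was counted on some computed cases of the class; for further cases it may hold less often.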